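`CC(=O)Oc1cccc(-[n:5]2[n:1][c:7](C)[o:6][c:3]2=O)c1`

The bonds to break are C7-O6 and N5-C3, in the step `CC(=O)Oc1cccc(-[n:5]2[n:1][c:7](C)[o:6][c:3]2=O)c1>>CC(=O)Oc1cccc([N-:5][N+:1]#[C:7]C)c1.O=[C:3]=[O:6]`. The step drawn here, read from left to right, is a loss of carbon dioxide from a 1,3,4-oxadiazol-2(3H)-one to a nitrile imine.

Start with the reactant, `CC(=O)Oc1cccc(-[n:5]2[n:1][c:7](C)[o:6][c:3]2=O)c1`. It has two rings, a benzene ring and a five-membered ring joined by a single bond. The five-membered ring holds two nitrogens, two carbons and one oxygen. Going round it, the atoms run N5, N1, C7, O6, C3 and back to N5. Each of these atoms has its own job in the step, so it pays to read off what sits on each one.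

N5 carries the benzene ring. That ring also bears an acetate ester group, attached through its oxygen at the position meta to N5. C7 carries a methyl group. C3 carries a carbonyl oxygen outside the ring. N1 and O6 carry no group at all: each is bonded to its two ring neighbours and nothing else.

Now cut the ring at the two marked bonds. C7-O6 breaks and N5-C3 breaks, and the ring falls into two fragments. One fragment is C3 with O6 and the carbonyl oxygen, and it leaves as carbon dioxide, `O=[C:3]=[O:6]`. In that molecule C3-O6 rises to a double bond, so C3 ends up with two double bonds to oxygen.

The other fragment is the open chain N5, N1, C7, which makes up the nitrile imine `CC(=O)Oc1cccc([N-:5][N+:1]#[C:7]C)c1`. As drawn, C7-N1 is a triple bond in this product. N1 has a formal plus charge and N5 a formal minus charge. The methyl group stays on C7 and the benzene ring stays on N5, so the chain has one group at each end.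

No new pair of atoms is joined anywhere in this step: every bond that changes links two atoms already bonded in the reactant. The acetate ester group and the benzene ring are drawn the same on both sides of the arrow.

Counted from the minimum at the reactant end of the path, the energies are electronic, at B3LYP-D3(BJ)/def2-SVP in the gas phase; how far a bond has come is measured by the share made of its change in Wiberg bond order from end to end of the path. 53.3 kcal/mol up to the saddle point, +37.1 kcal/mol from end to end of the path. At the saddle point C7-O6 measures 2.30 Å (bond order 0.15) and N5-C3 measures 1.75 Å (bond order 0.54). On the mean the two breaking bonds have come 70% of their way at the saddle point; the 44 steps of its class computed alike show a median of 70%, eight of ten between 68% and 70%: this step lies at the upper edge of that span, within a point of its end. These steps split at their median reaction energy, +37.1 kcal/mol: the less uphill half has its saddle points at a median of 70%, the other half at 70%: within a point of each other: in this class the two halves do not part; this step is of the less uphill half. Three classes computed alike, in the order of their median reaction energies, each with that median and with the median of how far the bonds have come at its saddle points: 44 steps of the kind a ring closure of an N-acyl nitrile imine to a 1,3,4-oxadiazole: -31.9 kcal/mol, 16%; 153 steps of the kind a hetero-Diels-Alder reaction of a heterodiene with an alkene: -28.7 kcal/mol, 36%; this step's own class, 44 steps: +37.1 kcal/mol, 70%. In 98 of every 100 steps of this step's class the bond that stands in C7-O6's place is further along at the saddle point than the one in N5-C3's, in 0 the other way round; in 2 the two are level or no call can be made; in this step C7-O6 is the further along. In this step's class the bonds have come within 2 points of the class's median in eight of ten or more of the steps: so much to allow for on a next step of the class. At the more reliable ωB97M-V/def2-TZVP the median reaction energy for the ring closure of an N-acyl nitrile imine to a 1,3,4-oxadiazole would be about -41 kcal/mol in place of -31.9 kcal/mol.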